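`[H]/N=[C:4](/C)[N:1](N)[C:6](/C=N/[H])=[CH2:5]`

Student: How does C4 get from N1 to C5 in this step, and how high is the hill?

Look at what sits around the reacting atoms in `[H]/N=[C:4](/C)[N:1](N)[C:6](/C=N/[H])=[CH2:5]`. N1 carries an amino group and is bonded to both C4 and C6. C4 bears a methyl group and a double bond to an imine nitrogen. C6 carries an imine-bearing side chain and is doubly bonded to C5, a terminal methylene. In the product `[H]/N=[C:4](/C)[CH2:5][C:6](/C=N/[H])=[N:1]/N` C4 is attached to C5. So N1-C4 breaks, C4-C5 forms, N1-C6 rises to a double bond and C6-C5 drops to a single bond. The four atoms N1, C4, C5 and C6 make up a ring of four at the transition state.

The forecaster reasoned that a shift within four centres should be geometrically and orbitally awkward, and it expected a high barrier on that ground. It thought that the amino group on N1 and the growing conjugation at C6 would stabilise N1 as its bond to C4 stretches. It reasoned that any positive or radical character on C4 would be spread onto its imine nitrogen, so that loosening the bond to N1 should cost little. The forecaster pictured the breaking bond as long with the new bond only partly made, and it expected the breaking bond to be the further along of the two.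

Bond orders (Wiberg, IAO basis) and IAO charges are ours, at B3LYP-D3(BJ)/def2-SVP on the geometries of the RGD1 data set. The saddle point and the energies are that set's own: electronic energies at B3LYP-D3/TZVP in the gas phase, each side as the set optimised it. The set assigned the saddle point to this reaction with a trained classifier, and it reports no path followed from it at a DFT level.

The calculation gives C4-C5 at 1.99 Å and N1-C4 at 1.59 Å at the transition state. On the forming bond: the forecast of 2.15 Å for C4-C5 came out 0.16 Å too long. On the breaking bond: the forecast of 2.05 Å for N1-C4 came out 0.46 Å too long. How far has each come? In bond order, C4-C5 has made 51% of its change in bond order, and N1-C4 has made 29% of its change in bond order. On the two compared: the blind forecast that N1-C4 would be further along than C4-C5 at the transition state does not hold: at the transition state, N1-C4 is less advanced than C4-C5. The calculation also finds that the transition state is central.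

Now the energies. The calculation gives a barrier of 50.8 kcal/mol above the reactant. On that height: the blind forecast of 38.0 kcal/mol for the barrier came out 12.8 kcal/mol too low. Comparing the two sides, the calculation gives a reaction energy of -5.5 kcal/mol. For the way back it gives a reverse barrier of 56.3 kcal/mol above the product.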